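In `COC[C:4]1=[CH:7][C:3](=O)[C@H:1]1[Si](C)(C)C>>COC/[C:4]([CH:7]=[C:3]=O)=[CH:1]/[Si](C)(C)C`, two groups sit on the reacting atoms: a trimethylsilyl group on C1 and a methoxymethyl group on C4. As drawn, from left to right, this step is an electrocyclic ring opening of a cyclobutenone to a vinylketene. The ring of the reactant has four carbons, linked from C1 to C3 to C7 to C4 and back to C1. C3 is the carbonyl carbon of the ring. C7 bears one hydrogen and shares the ring double bond with C4. C1 is the saturated ring carbon: it bears hydrogen and silicon, is bonded to both C3 and C4, and is the stereocentre of the molecule as drawn. The methoxymethyl group is attached to C4 through its methylene carbon, and the ether oxygen stands beyond that carbon. The silicon of the trimethylsilyl group is bonded directly to C1. No bond within either group changes in this step. The ring opens at the single bond between the carbonyl carbon and the silicon-bearing carbon: C3-C1 breaks. C3-C7 rises to a double bond, C4-C1 rises to a double bond, and C7-C4 drops to a single bond. The product is an open chain. In it, C3 is the central carbon of a ketene unit, doubly bonded to C7 and to its oxygen, while C1 is an alkene carbon bearing hydrogen and silicon and is no longer a stereocentre. As drawn, the trimethylsilyl and methoxymethyl groups stand trans across the new C4-C1 double bond. Both barriers are electronic energies in the gas phase, counted from the reactant at its lowest located minimum, on geometries from B3LYP-D3(BJ)/def2-SVP. The barrier of this step: 22.4 kcal/mol at M06-2X/def2-TZVP; 23.2 kcal/mol at ωB97M-V/def2-TZVP; the move, +0.8 kcal/mol. In its class, 578 steps computed alike, the same change comes to +0.8 kcal/mol in the median and to between +0.4 kcal/mol and +1.2 kcal/mol in eight of ten: this step lies inside that span. What to allow for on a next step of this class computed alike: 0.4 kcal/mol around the barrier at M06-2X/def2-TZVP with the class's median added, as in eight of ten or more of these steps. For this step the sum is 23.2 kcal/mol and the barrier at ωB97M-V/def2-TZVP 23.2 kcal/mol: 0.0 kcal/mol apart, within the allowance.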